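`CC(=O)OC[C:7]#[N+:4][N-:3][C:5](c1ccccc1)=[O:2]`

The bonds to be made and broken run among the labelled atoms C7, N4, N3, C5 and O2 of `CC(=O)OC[C:7]#[N+:4][N-:3][C:5](c1ccccc1)=[O:2]>>CC(=O)OC[c:7]1[n:4][n:3][c:5](-c2ccccc2)[o:2]1`. The step drawn here, read from left to right, is a ring closure of an N-acyl nitrile imine to a 1,3,4-oxadiazole.

The reactant is an open chain, and its reacting stretch runs C7, N4, N3, C5, O2 in that sequence. C7 stands at one end of a triple bond to N4, and it carries a methylene group whose other bond goes to the oxygen of an acetate ester. N4 bears the formal positive charge and N3 the formal negative charge, and a single bond joins these two nitrogens. C5 is the carbonyl carbon of a benzoyl group: it is bonded to N3, doubly bonded to O2, and carries the phenyl ring. O2 is bonded to C5 alone.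

One new bond is needed between the two ends of this chain: C7-O2 forms, joining the carbonyl oxygen to the carbon of the triple bond. As drawn, nothing is cut, and the remaining changes are changes of bond order. C7-N4 drops to a double bond. C5-O2 drops to a single bond. N3-C5 rises to a double bond. The product is new in its five-membered ring of one oxygen, two nitrogens and two carbons, and it is drawn with no formal charges. In this ring C7 bears the methylene group with its ester, and C5 bears the phenyl ring.

Electronic energies in the gas phase, barriers from the reactant at its lowest located minimum; both levels on geometries from B3LYP-D3(BJ)/def2-SVP. 8.0 kcal/mol at M06-2X/def2-TZVP, 4.7 kcal/mol at ωB97M-V/def2-TZVP: this step's barrier moves by -3.3 kcal/mol between the two. The class's own record, 44 steps computed alike: a median move of -3.3 kcal/mol, eight of ten from -3.6 kcal/mol to -3.2 kcal/mol: this step lies inside that span. Add the class's median to a barrier at M06-2X/def2-TZVP: in eight of ten or more of these steps the sum lay within 0.3 kcal/mol of the barrier at ωB97M-V/def2-TZVP; on a next step of the class allow for as much. For this step too the sum came within the allowance: 4.7 kcal/mol, 0.0 kcal/mol from its barrier at ωB97M-V/def2-TZVP.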